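How far does the barrier of this ketene and aldehyde step differ from one level of theory to the next?

Let us begin with the drawn structures. In `CC(C)[C:7](C)=[C:3]=O`, C7 carries a methyl group and an isopropyl group, and it is double-bonded to C3, which bears the ketene oxygen. In `COC[CH:2]=[O:8]`, C2 carries a hydrogen and a methoxymethyl group, and it is double-bonded to O8. Two bonds form: C7-C2 and C3-O8. C7-C3 drops to a single bond, and so does C2-O8. The product `COC[C@H]1OC(=O)[C@@]1(C)C(C)C` contains a four-membered ring.

The saddle point and the minima on both sides were optimised at B3LYP-D3(BJ)/def2-SVP, and every other level here is a single point on those structures. So what are the open questions? How high is the barrier at each level, what is the reaction energy at each, and how far does each level stand from the level of the geometry?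

Energies are given in electronic energy at B3LYP-D3(BJ)/def2-SVP in the gas phase, unless something else is named, and a barrier is counted from the separated molecules. For this step, the calculation finds a barrier of 22.2 kcal/mol in electronic energy above the separated molecules at B3LYP-D3(BJ)/def2-SVP in the gas phase. Removing the dispersion term and keeping the basis set leaves a barrier of 30.2 kcal/mol in electronic energy above the separated molecules at B3LYP/def2-SVP//B3LYP-D3(BJ)/def2-SVP in the gas phase. With the dispersion term in place and another basis set, the step has a barrier of 21.0 kcal/mol in electronic energy above the separated molecules at B3LYP-D3(BJ)/6-31G(d)//B3LYP-D3(BJ)/def2-SVP in the gas phase. Next comes a different functional on the original basis set, with a barrier of 20.4 kcal/mol in electronic energy above the separated molecules at PBE0-D3(BJ)/def2-SVP//B3LYP-D3(BJ)/def2-SVP in the gas phase. The remaining two levels share a basis set. The first of them yields a barrier of 26.9 kcal/mol in electronic energy above the separated molecules at M06-2X/6-311+G(d,p)//B3LYP-D3(BJ)/def2-SVP in the gas phase. The second yields a barrier of 27.5 kcal/mol in electronic energy above the separated molecules at ωB97X-D/6-311+G(d,p)//B3LYP-D3(BJ)/def2-SVP in the gas phase.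

Now the reaction energies, in the same order of levels. We begin with a -36.8 kcal/mol reaction energy in electronic energy between the separate, relaxed molecules of the two sides at B3LYP-D3(BJ)/def2-SVP in the gas phase. Next stands a -29.6 kcal/mol reaction energy in electronic energy between the separate, relaxed molecules of the two sides at B3LYP/def2-SVP//B3LYP-D3(BJ)/def2-SVP in the gas phase. The third entry is a -36.9 kcal/mol reaction energy in electronic energy between the separate, relaxed molecules of the two sides at B3LYP-D3(BJ)/6-31G(d)//B3LYP-D3(BJ)/def2-SVP in the gas phase. After it comes a -44.7 kcal/mol reaction energy in electronic energy between the separate, relaxed molecules of the two sides at PBE0-D3(BJ)/def2-SVP//B3LYP-D3(BJ)/def2-SVP in the gas phase. The fifth entry is a -35.7 kcal/mol reaction energy in electronic energy between the separate, relaxed molecules of the two sides at M06-2X/6-311+G(d,p)//B3LYP-D3(BJ)/def2-SVP in the gas phase. The sixth is a -37.2 kcal/mol reaction energy in electronic energy between the separate, relaxed molecules of the two sides at ωB97X-D/6-311+G(d,p)//B3LYP-D3(BJ)/def2-SVP in the gas phase.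

Finally, how large is each difference in the barrier? As for the dispersion term, at B3LYP-D3(BJ)/def2-SVP, in electronic energy, the D3(BJ) dispersion term lowers the barrier, counted from the separated molecules, by 8.1 kcal/mol. Turning to the other basis set, set against B3LYP-D3(BJ)/def2-SVP, B3LYP-D3(BJ)/6-31G(d)//B3LYP-D3(BJ)/def2-SVP lowers the barrier, counted from the separated molecules, by 1.2 kcal/mol, both in electronic energy in the gas phase. For the different functional, set against B3LYP-D3(BJ)/def2-SVP, PBE0-D3(BJ)/def2-SVP//B3LYP-D3(BJ)/def2-SVP lowers the barrier, counted from the separated molecules, by 1.7 kcal/mol, both in electronic energy in the gas phase. Then come the two levels that share a basis set. For the first of them, set against B3LYP-D3(BJ)/def2-SVP, M06-2X/6-311+G(d,p)//B3LYP-D3(BJ)/def2-SVP raises the barrier, counted from the separated molecules, by 4.8 kcal/mol, both in electronic energy in the gas phase. For the second, set against B3LYP-D3(BJ)/def2-SVP, ωB97X-D/6-311+G(d,p)//B3LYP-D3(BJ)/def2-SVP raises the barrier, counted from the separated molecules, by 5.3 kcal/mol, both in electronic energy in the gas phase.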